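`FC(F)(F)c1ccc([N:1]=[N+:3]=[N-:7])cc1.CC(=O)[C:2]#[CH:8]`

What happens when this azide meets this alkyne, and how high is the barrier to it?

Let us start with the ring of five reacting atoms at the saddle point, N1, N3, N7, C2 and C8, where the bonds change, and with the reaction as drawn: `FC(F)(F)c1ccc([N:1]=[N+:3]=[N-:7])cc1.CC(=O)[C:2]#[CH:8]>>CC(=O)[c:2]1[n:7][n:3][n:1](-c2ccc(C(F)(F)F)cc2)[cH:8]1`. As drawn, from left to right, this step is a 1,3-dipolar cycloaddition of an azide to an alkyne.

The azide, `[N-:7]=[N+:3]=[N:1]c1ccc(C(F)(F)F)cc1`, is a benzene ring with two groups para to each other: a trifluoromethyl group and a chain of three nitrogens. N1 is the nitrogen attached to the benzene ring. N3 is the middle nitrogen of the chain and carries a formal positive charge. N7 is the end nitrogen and carries a formal negative charge. The alkyne, `[CH:8]#[C:2]C(C)=O`, is a ketone with four carbons. Its triple bond joins C2 and C8. C2 bears an acetyl group, and C8 bears one hydrogen. The trifluoromethyl group is bonded to no reacting atom, and the same is true of the methyl group and the carbonyl oxygen of the acetyl group.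

Two new bonds form. N1-C8 forms between the nitrogen that bears the aryl group and the carbon that bears the hydrogen. N7-C2 forms between the end nitrogen and the carbon that bears the acetyl group. Nothing breaks in this step: N1-N3, N3-N7 and C8-C2 remain between the same atoms, and each drops in bond order.

What is new in the product, `CC(=O)[c:2]1[cH:8][n:1](-c2ccc(C(F)(F)F)cc2)[n:3][n:7]1`, is a five-membered ring of three nitrogens and two carbons, in which C8, with its hydrogen, stands between N1, with the aryl group, and C2, with the acetyl group. The formal charges of the azide chain are gone.

In this class two molecules meet at the saddle point; level, geometries and harmonic frequencies: B3LYP-D3(BJ)/def2-SVP; ideal gases, 298.15 K, 1 atm each; barriers count from the separated molecules. Added here are the changes in zero-point energy and thermal enthalpy and the entropy term, which is minus the temperature times the change in entropy. This reaction's barrier: 11.9 kcal/mol in electronic energy, 24.2 kcal/mol in free energy; the correction is +12.3 kcal/mol. The entropy term alone comes to +11.9 kcal/mol: at the saddle point two molecules move as one unit, and free motion has turned into vibration. 132 reactions counted for the class: a median correction of +12.4 kcal/mol, four in five between +11.5 kcal/mol and +14.1 kcal/mol; here it lies inside that range. Adding 12.4 kcal/mol to the electronic barrier of each of these reactions gave the one in free energy to within 1.7 kcal/mol in at least four cases in five: the margin to keep. Here: 24.3 kcal/mol by the sum, 24.2 kcal/mol by the calculation: 0.1 kcal/mol apart, inside the margin.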